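Notes on `[N-:2]=[N+:1]=[O:4].CC(C)C[CH:7]=[CH2:8]>>CC(C)C[C@H:7]1[O:4][N:1]=[N:2][CH2:8]1`. Groups first. C7 carries the isobutyl chain and one hydrogen, and C8 is a bare methylene end. In nitrous oxide, the central N1 stands between the two ends, O4 and N2. Reading across the arrow, O4-C7 forms and N2-C8 forms, which closes a five-membered ring of C7, O4, N1, N2 and C8. C7-C8 drops to a single bond, and so does O4-N1. The ring keeps a double bond between N1 and N2.

The step drawn here, read from left to right, is a 1,3-dipolar cycloaddition of nitrous oxide to an alkene.

The forecaster reasoned that nitrous oxide would be a very poor dipole, stable and weakly polarizable. It reasoned that the frontier orbitals of the dipole would lie far from those of a simple alkene. The dipole would have to bend strongly out of linearity before useful overlap could develop, and that should push the barrier up. For the energy of the step, the forecaster argued that swapping two pi bonds for two new sigma bonds would normally release a lot. It expected nitrous oxide to give up much stabilization, and it expected the new ring to carry a weak nitrogen-oxygen single bond. The step should therefore end only moderately below the starting molecules.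

Now the calculation. To fix the terms, unless something else is named, an energy here is an electronic energy at ωB97M-V/def2-TZVP on geometries from B3LYP-D3(BJ)/def2-SVP in the gas phase and a barrier is counted from the separated molecules. The saddle point comes with a barrier of 27.8 kcal/mol at ωB97M-V/def2-TZVP//B3LYP-D3(BJ)/def2-SVP in the gas phase, in electronic energy, above the separated molecules. The blind forecast of 30.0 kcal/mol for the barrier in electronic energy above the separated molecules at ωB97M-V/def2-TZVP//B3LYP-D3(BJ)/def2-SVP in the gas phase turned out 2.2 kcal/mol too high.

What does the choice of method do to that number? Level after level on the same structures (the saddle point and the minima on both sides, from B3LYP-D3(BJ)/def2-SVP), the barrier in electronic energy above the separated molecules in the gas phase reads 22.4 kcal/mol at B3LYP-D3(BJ)/def2-SVP, 24.3 kcal/mol at B3LYP/6-31G(d), 30.3 kcal/mol at M06-2X/def2-TZVP, 22.8 kcal/mol at PBE0-D3(BJ)/def2-SVP and 27.8 kcal/mol at ωB97M-V/def2-TZVP. Three of these methods can be set against the one that made the geometries. For the small basis, with B3LYP-D3(BJ)/def2-SVP as the reference, B3LYP/6-31G(d)//B3LYP-D3(BJ)/def2-SVP gives a barrier, counted from the separated molecules, that is 1.9 kcal/mol higher, in electronic energy in the gas phase (this shift includes the effect of dropping the dispersion correction). Then the first of the triple-zeta results: with B3LYP-D3(BJ)/def2-SVP as the reference, M06-2X/def2-TZVP//B3LYP-D3(BJ)/def2-SVP gives a barrier, counted from the separated molecules, that is 7.9 kcal/mol higher, in electronic energy in the gas phase. And for the remaining double-zeta hybrid, with B3LYP-D3(BJ)/def2-SVP as the reference, PBE0-D3(BJ)/def2-SVP//B3LYP-D3(BJ)/def2-SVP moves the barrier, counted from the separated molecules, by no more than 0.4 kcal/mol, in electronic energy in the gas phase: the two values count as about the same.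

Three continuum media come last, all with the method of the geometries. With the first, the barrier, counted from the separated molecules, moves by 0.2 kcal/mol on the way from the gas phase into a conductor-like polarizable continuum model of acetonitrile, at B3LYP-D3(BJ)/def2-SVP, in electronic energy: the two values count as about the same. With the second, the barrier, counted from the separated molecules, falls by 1.7 kcal/mol on the way from the gas phase into the SMD (solvation model based on density) continuum model of acetonitrile, at B3LYP-D3(BJ)/def2-SVP, in electronic energy. With the third, the barrier, counted from the separated molecules, moves by 0.0 kcal/mol on the way from the gas phase into a conductor-like polarizable continuum model of toluene, at B3LYP-D3(BJ)/def2-SVP, in electronic energy: the two values count as about the same.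

Now where the step leads, the ring `CC(C)C[C@@H]1CN=NO1`. The path has a reaction energy of -10.0 kcal/mol at ωB97M-V/def2-TZVP//B3LYP-D3(BJ)/def2-SVP in the gas phase, in electronic energy, between the minima at the two ends of the path. The geometry's own method gives a reaction energy of -4.6 kcal/mol at B3LYP-D3(BJ)/def2-SVP in the gas phase, in electronic energy, between the minima at the two ends of the path. The calculation also finds a reaction energy of -13.5 kcal/mol at ωB97M-V/def2-TZVP//B3LYP-D3(BJ)/def2-SVP in the gas phase, in electronic energy, between the separate, relaxed molecules of the two sides. The blind forecast of -15.0 kcal/mol for the reaction energy in electronic energy between the separate, relaxed molecules of the two sides at ωB97M-V/def2-TZVP//B3LYP-D3(BJ)/def2-SVP in the gas phase turned out 1.5 kcal/mol too low, which counts as a hit.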